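`c1cc([C:5](c2ccoc2)=[CH:2][CH2:1][N:9]=[N+:8]=[N-:4])co1`

N4-C5 has to be made and N9-C1 has to be broken in the step `c1cc([C:5](c2ccoc2)=[CH:2][CH2:1][N:9]=[N+:8]=[N-:4])co1>>c1cc([C:5](c2ccoc2)([N:4]=[N+:8]=[N-:9])[CH:2]=[CH2:1])co1`. The nitrogen chain N9, N8, N4 stays intact and moves along the carbons: its N4 end bonds to C5 and its N9 end leaves C1. In the same step C1-C2 rises to a double bond and C2-C5 drops to a single bond.

What is changed sits on C5. The 3-furyl member, `[N-:4]=[N+:8]=[N:9][CH2:1][CH:2]=[C:5](c1ccoc1)c1ccoc1`, carries two 3-furyl groups on that atom; the cyano member, `N#C[C:5](C#N)=[CH:2][CH2:1][N:9]=[N+:8]=[N-:4]`, carries two cyano groups there. C1, C2 and the nitrogen chain are shared by both. C5 gains a bond in this step: the change stands on a reacting atom itself.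

Two questions are open. How high is the barrier in each member? And at each transition state, what has happened at C5, and what at C1, the carbon at the other end of the three-carbon chain?

The barrier comes next. Read every energy as electronic energy at ωB97M-V/def2-TZVP on geometries from B3LYP-D3(BJ)/def2-SVP in the gas phase unless the sentence names something else, and every barrier as measured from the reactant at its lowest located minimum. On swapping the two groups on C5, the calculation finds that from the cyano member to the 3-furyl member the barrier in electronic energy above the reactant at its lowest located minimum at ωB97M-V/def2-TZVP//B3LYP-D3(BJ)/def2-SVP in the gas phase goes down by 5.0 kcal/mol, from 35.2 kcal/mol to 30.2 kcal/mol. The method that supplied the geometries has its own pair of barriers: the barrier in electronic energy above the reactant at its lowest located minimum at B3LYP-D3(BJ)/def2-SVP in the gas phase for the 3-furyl member, 27.1 kcal/mol, is lower than that for the cyano member, 32.3 kcal/mol.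

Now the transition states themselves, one bond at a time. The bond orders are of Wiberg's kind, in the IAO basis and the charges are IAO charges, at B3LYP-D3(BJ)/def2-SVP. The bond that reaches the changed atom is the one to look at next. How far has N4-C5 come? The share of its change in bond order that N4-C5 has made at the transition state of the 3-furyl member, 33%, is smaller than that at the transition state of the cyano member, 40%.

The bond at the other end of the chain is N9-C1, with C2 standing between C1 and C5. What has become of it? The two members are about the same in the share of its change in bond order that N9-C1 has made and the charge on C1, all at the transition state. Taking the two bonds of one member, at the transition state of the 3-furyl member, N9-C1 is further along than N4-C5. And where on the path does the saddle point stand? The transition state is central in both members.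

Where does the step end? In the calculation, the reaction energy in electronic energy between the reactant and the product, each at its lowest located minimum at ωB97M-V/def2-TZVP//B3LYP-D3(BJ)/def2-SVP in the gas phase for the cyano member, 11.2 kcal/mol, is higher than that for the 3-furyl member, 4.9 kcal/mol.

That leaves the charges on the reacting atoms at the transition state. The carbon that carries the changed groups returns here: the charge on C5 at the transition state of the cyano member, 0.03 e, is more negative than that at the transition state of the 3-furyl member, 0.12 e. The nitrogen arriving at that carbon is N4: the charge on N4 at the transition state of the 3-furyl member, -0.35 e, is more negative than that at the transition state of the cyano member, -0.27 e. At the leaving end of the chain stands N9: the charge on N9 at the transition state of the 3-furyl member, -0.31 e, is more negative than that at the transition state of the cyano member, -0.23 e.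

Does the charge on N9 go along with the barrier here?

In this pair the lower barrier in electronic energy above the reactant at its lowest located minimum at ωB97M-V/def2-TZVP//B3LYP-D3(BJ)/def2-SVP in the gas phase goes with the more negative charge on N9 at the transition state.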